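The bonds to make and to break are read off the labelled atoms of the reaction as drawn: `C[C:1](=[O:5])[CH:3]=[C:2]=[O:8].C[Si](C)(C)[C:6]#[CH:7]>>C[Si](C)(C)[c:6]1[o:5][c:1](C)[cH:3][c:2](=[O:8])[cH:7]1`. The step drawn here, read from left to right, is a [4+2] cycloaddition of an alpha-oxoketene with an alkyne to a 4H-pyran-4-one. Two new bonds have to be made, O5-C6 and C2-C7, and no link between two atoms is lost outright. The alpha-oxoketene, `C[C:1](=[O:5])[CH:3]=[C:2]=[O:8]`, is a chain of four reacting atoms, O5, C1, C3 and C2, with O5 and C2 as its ends. C1 is the ketone carbon: it carries a methyl group and the double bond to O5. C3 stands between C1 and C2 and bears one hydrogen. C2 is the ketene carbon, with a double bond to C3 and a double bond to O8, and it bears no other group. The alkyne, `[CH:7]#[C:6][Si](C)(C)C`, has a triple bond between C6 and C7. C6 carries the trimethylsilyl group, and C7 carries one hydrogen. The ketone oxygen O5 bonds to the silicon-bearing carbon C6, and the ketene carbon C2 bonds to the hydrogen-bearing carbon C7. Written with localized bonds, O5-C1 drops to a single bond, C3-C2 drops to a single bond, C1-C3 rises to a double bond, and C6-C7 goes from a triple bond to a double bond. The product, `C[c:1]1[cH:3][c:2](=[O:8])[cH:7][c:6]([Si](C)(C)C)[o:5]1`, is a six-membered ring closed by the two new bonds, with O5 as the ring oxygen between the methyl-bearing C1 and the silyl-bearing C6, and with O8 on C2 as the ring carbonyl oxygen. Gas phase, electronic energies, barriers from the separated molecules; the geometries come from B3LYP-D3(BJ)/def2-SVP. 21.5 kcal/mol at M06-2X/def2-TZVP, 20.5 kcal/mol at ωB97M-V/def2-TZVP: this step's barrier moves by -1.0 kcal/mol between the two. The 127 steps of its class computed alike show -1.0 kcal/mol in the median for that change, eight of ten between -1.6 kcal/mol and -0.3 kcal/mol: this step lies inside that span. Add the class's median to a barrier at M06-2X/def2-TZVP: in eight of ten or more of these steps the sum lay within 0.7 kcal/mol of the barrier at ωB97M-V/def2-TZVP; on a next step of the class allow for as much. On this step itself 21.5 kcal/mol with the median added gives 20.5 kcal/mol, 0.0 kcal/mol from the 20.5 kcal/mol at ωB97M-V/def2-TZVP: within that allowance; without the median added the miss is 1.0 kcal/mol; this step is one of the 127 steps counted.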